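Look first at what the forecaster had in front of it: the structures, the bonds that change, the level, the medium and the question asked. It had no number from the calculation, so everything it said had to come from the drawing. You get the same starting point, and here is the reaction as drawn: `COC(=O)[C:5]1=[C:4](C=O)[C@@H:2]2CC[C@H:3]1[C:6]2=[O:1]>>COC(=O)[C:5]1=[CH:3]CC[CH:2]=[C:4]1C=O.[C-:6]#[O+:1]`.

The step drawn here, read from left to right, is a cheletropic loss of carbon monoxide from a cyclic ketone to a diene.

What can you read off that drawing? The reactant holds a six-membered carbon ring with a one-carbon bridge across it. The bridge carbon is C6, which carries O1 as a ketone and is bonded to C2 and C3. Now walk around the ring from C2. You meet C4, which bears the aldehyde group, then C5, which bears the ester group, then C3, and two methylene carbons close the circle. C4 and C5 are joined by a double bond in the reactant. On the product side C6 and O1 have left as carbon monoxide, two bonds have broken, and the ring holds two double bonds, C2-C4 and C5-C3. C4-C5 drops to a single bond, and C6-O1 rises to a triple bond.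

How high should this climb be? The forecaster reasoned that the ester group and the aldehyde group should stabilise the developing diene. It reasoned that these two groups should lower the barrier of the unsubstituted parent somewhat. From those two thoughts the forecaster inferred a figure for the barrier.

And the geometry at the top? The forecaster expected a nearly symmetric saddle point with both breaking bonds strongly stretched. It thought the difference between ester and aldehyde should make C2-C6 and C3-C6 differ slightly. The forecaster judged that a transition state with both bonds stretched this way would be central.

Now you can open the calculation. One convention comes before any energy: barriers are counted from the reactant at its lowest located minimum; unless something else is named they are given in electronic energy, in the gas phase, at ωB97M-V/def2-TZVP//B3LYP-D3(BJ)/def2-SVP. So how high is the climb? The calculation arrives at a barrier in electronic energy above the reactant at its lowest located minimum at ωB97M-V/def2-TZVP//B3LYP-D3(BJ)/def2-SVP in the gas phase that comes to 36.6 kcal/mol. The blind forecast of 30.0 kcal/mol for the barrier in electronic energy above the reactant at its lowest located minimum at ωB97M-V/def2-TZVP//B3LYP-D3(BJ)/def2-SVP in the gas phase came out 6.6 kcal/mol too low.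

Next, the structure at the top of that climb. The optimised saddle point has a single imaginary frequency of 452i cm-1, and the path runs in one stage. Where do the two breaking bonds begin? The reactant has C2-C6 at 1.55 Å at the reactant end of the path and C3-C6 at 1.55 Å. Take the bond from the bridge to C2 now: the saddle point has C2-C6 at 2.10 Å at the transition state. The forecast of 2.10 Å for C2-C6 came out exactly right, which counts as a hit. Then look across the bridge, where the same structure has C3-C6 at 2.14 Å. The forecast of 2.14 Å for C3-C6 came out exactly right, which counts as a hit.

How is the motion across the saddle shared out? C2-C6 makes up 54% of the stretching of the two breaking bonds in the imaginary mode, and C3-C6 makes up 46% of the stretching of the two breaking bonds in the imaginary mode.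

Lengths are one measure, and bonding is another. For the next numbers you need a definition: by bond order is meant the Wiberg bond order in the IAO basis, by charge the IAO charge, at B3LYP-D3(BJ)/def2-SVP. At the saddle point the bridge is still attached through C2-C6 with a bond order of 0.39 at the transition state and C3-C6 with a bond order of 0.36. Inside the ring you find C2-C4 with a bond order of 1.35, C5-C3 with a bond order of 1.37 and C4-C5 with a bond order of 1.29. The leaving fragment has C6-O1 with a bond order of 2.28.

What about the charges on the three carbons at the bridge? Compare each atom with itself. The bridge carbon shows a charge of 0.40 e on C6 at the reactant end of the path and a charge of 0.21 e on C6 at the transition state. For the first bridgehead you have a charge of -0.16 e on C2 at the reactant end of the path and a charge of -0.08 e on C2 at the transition state. The second bridgehead shows a charge of -0.16 e on C3 at the reactant end of the path and a charge of -0.10 e on C3 at the transition state.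

That leaves one question: how far have the breaking bonds come? C2-C6 has covered 58% of the way to its product bond order, and C3-C6 has covered 60% of the way to its product bond order. On average the two breaking bonds stand at 59% of their change in bond order. C3-C6 and C2-C6 are about equally far along at the transition state. The blind forecast that the transition state would be central holds: the saddle point is central.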